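Question: how high is the barrier for the step below, and what does its transition state look like?

The forecaster saw the drawn structures, the bonds that change, the level, the medium and what was asked; it saw no number of the calculation. The step as drawn is `FC(F)[CH2:9][OH:1].COc1cccc([C:6](C(F)F)=[O:7])c1>>FC(F)[CH:9]=[O:1].COc1cccc([C@@H:6](C(F)F)[OH:7])c1`. As drawn, from left to right, this step is an uncatalysed transfer of two hydrogens from an alcohol to a carbonyl group. Partner A is `[OH:1][CH2:9]C(F)F`, which bears O1, C9, H1 and H9, and partner B is `COc1cccc([C:6](=[O:7])C(F)F)c1`, which bears C6 and O7. In partner A, C9 carries O1, H9 and a difluoromethyl group, and O1 carries H1. In partner B, C6 is double-bonded to O7 and also joined to a difluoromethyl group and to a benzene ring that bears a methoxy group. Two bonds break, H9-C9 and O1-H1, and two form, H9-C6 and H1-O7. C9-O1 rises to a double bond and C6-O7 drops to a single bond.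

The forecaster reasoned that both hydrogens should cross in one transition state. The forecaster judged the transfer costly because no metal or acid would polarise the carbonyl group. It reasoned that one hydrogen would have to leave a saturated carbon and the other a neutral oxygen at once, and that the developing charges should find only weak support. It reasoned that the difluoromethyl groups should help C6 accept and hinder C9 in giving, so that their effects would largely cancel in the barrier. It expected the aryl group on C6 to add only limited help. The forecaster inferred a single figure for the barrier from that balance. It reasoned that the exchange should lie close to thermoneutral and that both hydrogens should stand roughly midway, which would make the transition state central. It expected O1-H1 to be only moderately stretched at the transition state and H1-O7 to be still long.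

Now the answer. The calculation locates a saddle point with a single imaginary frequency of 1430i cm-1, and the path runs in one stage. Within that mode, O1-H1 makes up 31% of the stretching of the four forming and breaking bonds in the imaginary mode, and H1-O7 makes up 28% of the stretching of the four forming and breaking bonds in the imaginary mode. The remaining stretching divides as follows: H9-C9 makes up 20% of the stretching of the four forming and breaking bonds in the imaginary mode, and H9-C6 makes up 21% of the stretching of the four forming and breaking bonds in the imaginary mode.

The bonds to H1 come next. Along the path the optimised structures have O1-H1 measuring 0.97 Å at the reactant end of the path and O1-H1 measuring 1.23 Å at the transition state. The forecast of 1.15 Å for O1-H1 was 0.08 Å too short, which counts as a hit. Read from the product side, the path has H1-O7 measuring 0.97 Å at the product end of the path and H1-O7 measuring 1.16 Å at the transition state. The forecast of 1.25 Å for H1-O7 was 0.09 Å too long, which counts as a hit. H9 stands between its two carbons with H9-C9 measuring 1.33 Å and H9-C6 measuring 1.35 Å.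

How far has each bond come? The bond orders are of Wiberg's kind, in the IAO basis and the charges are IAO charges, at B3LYP-D3(BJ)/def2-SVP. Of the two bonds that break, the bond order of H9-C9 at the transition state, 0.47, is larger than that of O1-H1, 0.40. Of the two bonds that form, the bond order of H9-C6 at the transition state, 0.44, and that of H1-O7, 0.47, are about the same. The two carbon-oxygen bonds show a C9-O1 bond order of 1.34 at the transition state and a C6-O7 bond order of 1.27. For the oxygen pair, O1-H1 has covered 54% of the way to its product bond order, and H1-O7 has covered 55% of the way to its product bond order. At the transition state, H1-O7 and O1-H1 are about equally far along. For the carbon pair, H9-C9 has covered 50% of the way to its product bond order at the transition state, and H9-C6 has covered 48% of the way to its product bond order. H9-C9 and H9-C6 are about equally far along at the transition state. The four forming and breaking bonds have made 52% of their change in bond order on average at the transition state. The blind forecast that the transition state would be central holds: the transition state is central.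

That leaves the energy. What follows is electronic energy at ωB97M-V/def2-TZVP on geometries from B3LYP-D3(BJ)/def2-SVP in the gas phase, with each barrier counted from the separated molecules, wherever nothing else is named. Between the two sides of the step, the calculation arrives at a reaction energy that comes to 6.8 kcal/mol between the separate, relaxed molecules of the two sides, in electronic energy at ωB97M-V/def2-TZVP//B3LYP-D3(BJ)/def2-SVP in the gas phase. At this level, the step is more uphill than the nearly thermoneutral exchange that the forecaster expected. The cost of reshaping the partners is the next question, and the electronic distortion energy of partner A at B3LYP-D3(BJ)/def2-SVP in the gas phase, 53.9 kcal/mol, is larger than that of partner B, 18.4 kcal/mol. Bringing the distorted partners into contact, the 53.9 kcal/mol of electronic energy to distort partner A, the 18.4 kcal/mol of electronic energy to distort partner B and the electronic interaction energy of -48.9 kcal/mol between them add up to the barrier of 23.4 kcal/mol in electronic energy above the separated molecules at B3LYP-D3(BJ)/def2-SVP in the gas phase. For the height of the barrier itself, keeping the structures of the saddle point and of the minima on both sides as B3LYP-D3(BJ)/def2-SVP gave them, the barrier in electronic energy above the separated molecules in the gas phase is 23.4 kcal/mol at B3LYP-D3(BJ)/def2-SVP, 32.8 kcal/mol at M06-2X/6-311+G(d,p), 32.9 kcal/mol at M06-2X/def2-TZVP, 33.0 kcal/mol at ωB97X-D/def2-TZVP and 33.4 kcal/mol at ωB97M-V/def2-TZVP. The blind forecast of 40.0 kcal/mol for the barrier in electronic energy above the separated molecules at ωB97M-V/def2-TZVP//B3LYP-D3(BJ)/def2-SVP in the gas phase was 6.6 kcal/mol too high.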